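Question: for the addition of `[NH:1]=[C:9]=O` across a carbon-hydrogen bond of `N[CH:6]1CC1C=O`, state how high the barrier comes out at each of the levels applied to the optimised geometries.

At the saddle point the reacting atoms C6, H6, N1 and C9 form a ring of four atoms, and every bond that changes lies in that ring. The labelled reaction is `N[CH:6]1CC1C=O.O=[C:9]=[NH:1]>>N[C:6]1([C:9](=O)[NH2:1])CC1C=O`. C6 is the carbon of the three-membered ring that bears the amino group and H6. In the cumulated partner, C9 stands between an oxygen atom and N1. Reading from reactants to product, C6-C9 forms, N1-H6 forms and C6-H6 breaks, while C9-N1 drops to a single bond. The product `[NH2:1][C:9](=O)[C:6]1(N)CC1C=O` carries a primary amide group on C6, next to the amino group; the three-membered carbon ring and the aldehyde group are drawn unchanged.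

All stationary points of this step were optimised at B3LYP-D3(BJ)/def2-SVP, and every other level enters as a single point on those structures. Two things are open. How high is the barrier at each level? What does the dispersion term contribute to it?

The convention comes before the energies: the level is B3LYP-D3(BJ)/def2-SVP in the gas phase and the energies are given in electronic energy, unless something else is named; a barrier is counted from the separated molecules.

For the barriers themselves, with the saddle point and the minima on both sides kept as optimised at B3LYP-D3(BJ)/def2-SVP, the barrier in electronic energy above the separated molecules in the gas phase comes to 58.6 kcal/mol at B3LYP-D3(BJ)/def2-SVP, 63.9 kcal/mol at B3LYP/def2-SVP and 62.4 kcal/mol at ωB97M-V/def2-TZVP.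

The dispersion term has its own entry: at B3LYP-D3(BJ)/def2-SVP, in electronic energy, the D3(BJ) dispersion term lowers the barrier, counted from the separated molecules, by 5.2 kcal/mol.

For the remaining level, set against that of the geometry, going from B3LYP-D3(BJ)/def2-SVP to ωB97M-V/def2-TZVP//B3LYP-D3(BJ)/def2-SVP, in electronic energy in the gas phase, raises the barrier, counted from the separated molecules, by 3.8 kcal/mol.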